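`[CH:2]#[N+:9][NH-:3].COB(OC)[CH:7]=[CH2:4]`

Five atoms make up the ring in which everything changes: C2, N9 and N3 from `[CH:2]#[N+:9][NH-:3]`, C7 and C4 from `COB(OC)[CH:7]=[CH2:4]`. Reading the drawn structures, C2-C7 forms and N3-C4 forms, and these two new bonds close the ring of `COB(OC)[C@H:7]1[CH:2]=[N:9][NH:3][CH2:4]1`. Within it, C2-N9 drops to a double bond and C7-C4 drops to a single bond. The boron group with its two methoxy groups stays on C7 throughout.

So much for the drawing. How high is the saddle point? Before any figure can be trusted, one has to know what it is a figure of. Here the convention is this: barriers are counted from the separated molecules; unless something else is named they are given in electronic energy, in the gas phase, at ωB97M-V/def2-TZVP//B3LYP-D3(BJ)/def2-SVP. On those terms the calculation finds a barrier in electronic energy above the separated molecules at ωB97M-V/def2-TZVP//B3LYP-D3(BJ)/def2-SVP in the gas phase that comes to 3.5 kcal/mol.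

What does that bare energy leave out? The vibrations come next. In the frequency calculation, going from electronic energy to electronic energy with zero-point energy at B3LYP-D3(BJ)/def2-SVP in the gas phase raises the barrier, counted from the separated molecules, by 1.5 kcal/mol. What of the thermal terms? Here going from electronic energy to enthalpy at B3LYP-D3(BJ)/def2-SVP in the gas phase moves the barrier, counted from the separated molecules, by 0.8 kcal/mol, which counts as about the same. And the free energy, which is the quantity a rate depends on? The computed answer is that going from electronic energy to free energy (harmonic, 1 atm) at B3LYP-D3(BJ)/def2-SVP in the gas phase raises the barrier, counted from the separated molecules, by 13.1 kcal/mol.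

Which treatment of the softest vibrations stands behind that figure? With the alternative treatment, going from electronic energy to free energy (low modes after Grimme, 1 atm) at B3LYP-D3(BJ)/def2-SVP in the gas phase raises the barrier, counted from the separated molecules, by 13.7 kcal/mol. One further convention has to be named. The standard state of a free energy for dissolved species is a fixed reference concentration of each species, taken in place of the reference pressure used for a gas. After that change, going from electronic energy to free energy (low modes after Grimme, 1 M) at B3LYP-D3(BJ)/def2-SVP in the gas phase raises the barrier, counted from the separated molecules, by 11.8 kcal/mol. Carried over to the energies of the convention above, the same saddle point has a barrier in free energy (low modes after Grimme, 1 M) above the separated molecules at ωB97M-V/def2-TZVP//B3LYP-D3(BJ)/def2-SVP in the gas phase that comes to 15.3 kcal/mol.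

One question is still open: from where is the count taken? Do the two molecules meet and settle before the ring closes, and what does the climb come to from there? For that starting point the optimised structures yield a barrier in electronic energy above the complex of the two partners at ωB97M-V/def2-TZVP//B3LYP-D3(BJ)/def2-SVP in the gas phase that comes to 10.0 kcal/mol. In free energy the same zero has a barrier in free energy (low modes after Grimme, 1 M) above the complex of the two partners at ωB97M-V/def2-TZVP//B3LYP-D3(BJ)/def2-SVP in the gas phase that comes to 11.3 kcal/mol. How far apart do the two zeros lie at the level of the geometries? There, counted from the complex of the two partners the barrier in electronic energy at B3LYP-D3(BJ)/def2-SVP in the gas phase is 8.7 kcal/mol higher than counted from the separated molecules. Keep basis-set superposition in mind: with a double-zeta basis, partners that sit close use each other's basis functions, so the complex and the saddle point both come out a few kcal/mol too low relative to the separated molecules.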